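`O=[N+]([O-])c1ccc([N:4]=[N+:7]=[N-:1])cc1.NC(=O)[CH:5]=[CH2:6]`

Let us stand at the board and look at the atoms before we reach for any number. N4 carries a benzene ring with a nitro group at the para position, N7 stands in the middle of the azide chain, and N1 is its bare end. On the alkene, C5 carries the amide group and C6 is the methylene end. We write the step as `O=[N+]([O-])c1ccc([N:4]=[N+:7]=[N-:1])cc1.NC(=O)[CH:5]=[CH2:6]>>NC(=O)[C@@H:5]1[N:4](c2ccc([N+](=O)[O-])cc2)[N:7]=[N:1][CH2:6]1`.

The step drawn here, read from left to right, is a 1,3-dipolar cycloaddition of an azide to an alkene.

The drawing gives us two new bonds, N4-C5 and N1-C6. C5-C6 drops to a single bond, and so does N4-N7. A five-membered ring of N4, N7, N1, C6 and C5 closes.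

What height should we pencil in? The forecaster reasoned that the nitro group would dampen the nucleophilic end of the azide. It reasoned that an electron-poor azide meeting an electron-poor alkene would be a less than ideal pairing. The forecaster expected the conjugation between alkene and amide to be only modestly disrupted at the barrier. For the overall energy, the forecaster reasoned that trading one nitrogen-nitrogen pi bond and one carbon-carbon pi bond for two new single bonds would pay strongly. It expected the lost conjugation to temper that gain, and the step should still run clearly downhill.

We fix our convention now: energies are given in electronic energy at ωB97M-V/def2-TZVP//B3LYP-D3(BJ)/def2-SVP in the gas phase, unless something else is named, and a barrier is counted from the separated molecules.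

For the saddle point, the calculation finds a barrier in electronic energy above the separated molecules at ωB97M-V/def2-TZVP//B3LYP-D3(BJ)/def2-SVP in the gas phase that comes to 17.9 kcal/mol.

The blind forecast of 19.5 kcal/mol for the barrier in electronic energy above the separated molecules at ωB97M-V/def2-TZVP//B3LYP-D3(BJ)/def2-SVP in the gas phase came out 1.6 kcal/mol too high, which counts as a hit.

Now we climb through the kinds of energy. Next comes a barrier in electronic energy with zero-point energy above the separated molecules at ωB97M-V/def2-TZVP//B3LYP-D3(BJ)/def2-SVP in the gas phase that comes to 19.1 kcal/mol.

The enthalpy of activation is the heat content of the saddle point minus that of the separated molecules at constant pressure. Here we have a barrier in enthalpy above the separated molecules at ωB97M-V/def2-TZVP//B3LYP-D3(BJ)/def2-SVP in the gas phase that comes to 18.5 kcal/mol.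

Going from electronic energy to enthalpy at B3LYP-D3(BJ)/def2-SVP in the gas phase moves the barrier, counted from the separated molecules, by 0.7 kcal/mol, which counts as about the same.

On the next line of the board we write a barrier in free energy (harmonic, 1 atm) above the separated molecules at ωB97M-V/def2-TZVP//B3LYP-D3(BJ)/def2-SVP in the gas phase that comes to 31.7 kcal/mol.

Going from electronic energy to free energy (harmonic, 1 atm) at B3LYP-D3(BJ)/def2-SVP in the gas phase raises the barrier, counted from the separated molecules, by 13.9 kcal/mol.

Treating the low modes differently, we reach a barrier in free energy (low modes after Grimme, 1 atm) above the separated molecules at ωB97M-V/def2-TZVP//B3LYP-D3(BJ)/def2-SVP in the gas phase that comes to 32.9 kcal/mol.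

A change of standard state gives a barrier in free energy (harmonic, 1 M) above the separated molecules at ωB97M-V/def2-TZVP//B3LYP-D3(BJ)/def2-SVP in the gas phase that comes to 29.9 kcal/mol.

With both choices made, we arrive at a barrier in free energy (low modes after Grimme, 1 M) above the separated molecules at ωB97M-V/def2-TZVP//B3LYP-D3(BJ)/def2-SVP in the gas phase that comes to 31.0 kcal/mol.

Now for where the step leads. The path ends with a reaction energy of -28.6 kcal/mol in electronic energy between the minima at the two ends of the path at ωB97M-V/def2-TZVP//B3LYP-D3(BJ)/def2-SVP in the gas phase.

The geometry method gives a reaction energy of -24.4 kcal/mol in electronic energy between the minima at the two ends of the path at B3LYP-D3(BJ)/def2-SVP in the gas phase.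

The relaxed partners show a reaction energy of -31.9 kcal/mol in electronic energy between the separate, relaxed molecules of the two sides at ωB97M-V/def2-TZVP//B3LYP-D3(BJ)/def2-SVP in the gas phase.

The blind forecast of -24.0 kcal/mol for the reaction energy in electronic energy between the separate, relaxed molecules of the two sides at ωB97M-V/def2-TZVP//B3LYP-D3(BJ)/def2-SVP in the gas phase came out 7.9 kcal/mol too high.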